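`COC(=O)[C@H:7]1[CH2:3][C@@H:4]2[CH:9]=[CH:1][C@H:8]1[CH:2]=[CH:5]2`

Student: If the ester group on C7 of this bridged diene gives way to a cyanomethyl group, what happens to the barrier for losing benzene?

Tutor: Let us begin with the drawings. The methoxycarbonyl member is `COC(=O)[C@H:7]1[CH2:3][C@H:4]2[CH:5]=[CH:2][C@@H:8]1[CH:1]=[CH:9]2`, and the cyanomethyl member is `N#CC[C@@H:7]1[CH2:3][C@H:4]2[CH:9]=[CH:1][C@@H:8]1[CH:2]=[CH:5]2`. Both have the same bicyclic frame: the two bridgehead carbons, C4 and C8, are linked by two alkene bridges and by the saturated bridge C7-C3. The changed group sits on C7, an atom that loses a bond, and its neighbour C3 carries only hydrogens. In the methoxycarbonyl member the carbonyl carbon of the ester is bonded straight to C7. In the cyanomethyl member a methylene stands between C7 and the cyano group. The reaction of the methoxycarbonyl member is `COC(=O)[C@H:7]1[CH2:3][C@@H:4]2[CH:9]=[CH:1][C@H:8]1[CH:2]=[CH:5]2>>COC(=O)[CH:7]=[CH2:3].[cH:4]1[cH:9][cH:1][cH:8][cH:2][cH:5]1`. Two bonds break, C4-C3 and C8-C7, the ring of C4, C9, C1, C8, C2 and C5 becomes benzene, and C7-C3 rises to a double bond.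

What should such a change do? The forecaster reasoned that the ester carbonyl on C7 could conjugate with the new C7-C3 double bond as it developed. It reasoned that this conjugation would be missing in the saturated reactant and would help the transition state and the product. The forecaster expected the cyano group to act only weakly across the methylene. It concluded that the methoxycarbonyl member would have the lower barrier and guessed a size for the gap.

Energies are given in electronic energy at ωB97M-V/def2-TZVP//B3LYP-D3(BJ)/def2-SVP in the gas phase and a barrier is counted from the reactant at its lowest located minimum, unless something else is named. The blind forecast that the methoxycarbonyl member would have the lower barrier holds: the barrier in electronic energy above the reactant at its lowest located minimum at ωB97M-V/def2-TZVP//B3LYP-D3(BJ)/def2-SVP in the gas phase for the cyanomethyl member, 35.6 kcal/mol, is higher than that for the methoxycarbonyl member, 30.0 kcal/mol. As for the size of that difference, the blind forecast of 3.0 kcal/mol for the gap by which the methoxycarbonyl member would lie below the other, both barriers taken in electronic energy above the reactant at its lowest located minimum at ωB97M-V/def2-TZVP//B3LYP-D3(BJ)/def2-SVP in the gas phase, came out 2.6 kcal/mol too small. Directly between the two members, the barrier in electronic energy above the reactant at its lowest located minimum at ωB97M-V/def2-TZVP//B3LYP-D3(BJ)/def2-SVP in the gas phase of the methoxycarbonyl member lies 5.6 kcal/mol below that of the cyanomethyl member.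

What differs at the two transition states? The charges are IAO charges and the bond orders are of Wiberg's kind, in the IAO basis, at B3LYP-D3(BJ)/def2-SVP. The group stands on C7, and C8-C7 is the breaking bond at that atom. For that bond, C8-C7 at the transition state of the cyanomethyl member, 2.14 Å, is shorter than that bond at the transition state of the methoxycarbonyl member, 2.24 Å. The other breaking bond, C4-C3, ends at C3, the neighbour of C7. At that end of the bridge, C4-C3 at the transition state of the methoxycarbonyl member, 1.94 Å, is shorter than that bond at the transition state of the cyanomethyl member, 2.06 Å. How do the two bonds stand within each member? C8-C7 and C4-C3 are about equally far along at the transition state of the cyanomethyl member, while at the transition state of the methoxycarbonyl member, C4-C3 is less advanced than C8-C7. The transition state is central in both members.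

Now the charges on the reacting carbons. The charge on C7 at the transition state of the methoxycarbonyl member, -0.20 e, is more negative than that at the transition state of the cyanomethyl member, -0.13 e. For the bridgeheads, the two members are about the same in the charge on C4 and the charge on C8, all at the transition state. Then there is the end of the step, with the alkene and benzene apart: the reaction energy in electronic energy between the separate, relaxed molecules of the two sides at ωB97M-V/def2-TZVP//B3LYP-D3(BJ)/def2-SVP in the gas phase for the methoxycarbonyl member, -1.2 kcal/mol, is lower than that for the cyanomethyl member, 0.6 kcal/mol.

Does the C4-C3 distance at the transition state go along with the barrier here?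

In this pair the lower barrier in electronic energy above the reactant at its lowest located minimum at ωB97M-V/def2-TZVP//B3LYP-D3(BJ)/def2-SVP in the gas phase goes with the shorter C4-C3 distance at the transition state.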